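Start from the groups as drawn, chain ends included: `C[C:4]#[N+:9][CH-:8]/[C:3](C)=[N:2]/c1cccc(F)c1>>C[c:4]1[n:9][cH:8][c:3](C)[n:2]1-c1cccc(F)c1`. As drawn, from left to right, this step is a ring closure of a C-imidoyl nitrile ylide to an imidazole.

The reactant is one open chain of five heavy atoms, running C4, N9, C8, C3, N2. At one end, C4 carries a methyl group and is triple-bonded to N9, which bears the formal plus charge. Then comes C8, with one hydrogen and the formal minus charge, so the two drawn charges sit on neighbouring atoms in the chain. C3 carries the second methyl group and is double-bonded to N2. At the other end, N2 carries the aryl group, a phenyl ring with fluorine meta to the carbon attached to nitrogen. None of the bonds in that ring takes part in the change, and the two methyl groups are spectators as well.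

The new bond joins the two chain ends: C4-N2 forms. C3-N2 drops to a single bond. C8-C3, single as drawn in the reactant, gains double-bond character. C4-N9 gives up its triple bond and is a double bond in one way of drawing the new ring. No bond breaks here, and no atom leaves. The product `C[c:3]1[cH:8][n:9][c:4](C)[n:2]1-c1cccc(F)c1` is a neutral five-membered ring in which N2 bears the aryl group and is bonded to both C3 and C4, C3 and C4 each keep their methyl group, C8 keeps its hydrogen, and N9 is bonded to its ring neighbours C4 and C8 alone.

The geometries come from B3LYP-D3(BJ)/def2-SVP; the barriers, electronic energies in the gas phase, count from the reactant at its lowest located minimum. 2.3 kcal/mol at M06-2X/def2-TZVP, 1.0 kcal/mol at ωB97M-V/def2-TZVP: this step's barrier moves by -1.3 kcal/mol between the two. The 42 steps of its class computed alike show -1.4 kcal/mol in the median for that change, eight of ten between -1.8 kcal/mol and +0.9 kcal/mol: this step lies inside that span. A next step of this class computed alike: its barrier at M06-2X/def2-TZVP plus the class's median, give or take 2.3 kcal/mol, is what to expect at ωB97M-V/def2-TZVP: it held in eight of ten or more of these steps. For this step the sum is 0.9 kcal/mol and the barrier at ωB97M-V/def2-TZVP 1.0 kcal/mol: 0.1 kcal/mol apart, within the allowance; without the median added the miss is 1.3 kcal/mol; this step is one of the 42 steps counted.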